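A: On seeing `C=C(C)/[C:1](=[C:9](\[NH2:4])[CH3:3])[NH2:6]`, the forecaster thought of a methyl group expelled as methane. The bonds are given: C3-C9 breaks, N6-H6 breaks, and C3-H6 forms. The products are `[CH4:3]` and `[H]/[N:6]=[C:1](\C(=C)C)[C-:9]=[NH2+:4]`.

B: And the shape of the saddle point?

A: The reacting atoms H6, N6, C1, C9 and C3 form a ring of five. The forecaster pictured that ring as cramped. It reasoned that the hydrogen would bridge nitrogen and carbon at a bent angle, so that both partial bonds to it should be stretched.

B: What did it make of the groups around the ring?

A: The forecaster reasoned that they would give no real help. It thought the reactant would be stabilised by conjugation of the amino and isopropenyl groups with the double bond. The charge-separated product was expected to lie high above the reactant. The forecaster argued that removing a methyl group from C9 should demand a large energy input, so it expected a very high barrier.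

B: And the position of the transition state?

A: The forecaster reasoned that a product lying high should give a transition state that looks like the product. It expected the bond to the methyl carbon to be largely gone, the new bond to hydrogen to be fairly short, and the bond from nitrogen to hydrogen to be clearly elongated.

B: Then the geometry, please.

A: The calculation gives lengths of 1.36 Å for C3-H6 and 2.22 Å for C3-C9 and 1.32 Å for N6-H6 at the transition state.

B: What do bond orders mean here?

A: A note on definitions: the bond orders are of Wiberg's kind, in the IAO basis and the charges are IAO charges, at B3LYP-D3(BJ)/def2-SVP on the data set's geometries. For the hydrogen, the calculation gives a C3-H6 bond order of 0.45 at the transition state and an N6-H6 bond order of 0.43. For the methyl carbon it gives a C3-C9 bond order of 0.35.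

B: How far has each bond come?

A: On each bond's share: C3-H6 stands at 46% of its change in bond order, and C3-C9 stands at 65% of its change in bond order. For the third bond, N6-H6 stands at 54% of its change in bond order. On the average: the three forming and breaking bonds have made 55% of their change in bond order on average. The calculation also gives a synchronicity of 0.90 at the transition state.

B: And the framework bonds of the ring?

A: The calculation gives a C1-C9 bond order of 1.42 at the transition state and a C1-N6 bond order of 1.44. Outside the ring it gives a C9-N4 bond order of 1.43.

B: Any charge on the departing methyl?

A: The calculation gives C3 with a charge of -0.61 e and H6 with a charge of 0.23 e.

B: Now the energies. On what footing?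

A: On the convention: what follows is electronic energy at B3LYP-D3/TZVP in the gas phase wherever nothing else is named, with each barrier counted from the reactant as the data set optimised it on its own. The energies are the RGD1 data set's own, at B3LYP-D3/TZVP; the set assigned the saddle point to this reaction with a trained classifier and reports no path followed from it at a DFT level; bond orders and charges are ours, at B3LYP-D3(BJ)/def2-SVP on the data set's geometries.

B: How high is the climb?

A: The calculation gives an 82.8 kcal/mol barrier in electronic energy at B3LYP-D3/TZVP in the gas phase (above the reactant as the data set optimised it on its own).

B: And the two sides against each other?

A: The calculation gives a reaction energy of 42.2 kcal/mol in electronic energy at B3LYP-D3/TZVP in the gas phase (between the molecules of the two sides, each as the data set optimised it on its own). For the way back it gives a 40.6 kcal/mol reverse barrier in electronic energy at B3LYP-D3/TZVP in the gas phase (above the separate products, each as the data set optimised it on its own).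

B: Go through the guesses one by one. The barrier?

A: On the barrier: the blind forecast of 68.0 kcal/mol for the barrier in electronic energy at B3LYP-D3/TZVP in the gas phase (above the reactant as the data set optimised it on its own) came out 14.8 kcal/mol too low.

B: The position?

A: On where the saddle point stands: the blind forecast that the transition state would be late does not hold: this is a central transition state.

B: The two distances to hydrogen?

A: On the forming bond: the blind forecast of 1.45 Å for C3-H6 at the transition state came out 0.09 Å too long, which counts as a hit. On the breaking bond: the forecast of 1.35 Å for N6-H6 came out 0.03 Å too long, which counts as a hit.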